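In `CC(=O)[N-:7]/[N+:3](C)=[N:2]/C.c1cncc([C:5]#[CH:4])c1>>CC(=O)[N:7]1[N:3](C)[N:2](C)[C:5](c2cccnc2)=[CH:4]1` two new bonds have to be made: N2-C5 and N7-C4. Of the bonds already present, N2-N3 drops to a single bond and C5-C4 drops from a triple to a double bond, while N3-N7 is drawn single on both sides. Every atom of the two reactants is found again in the product.

As drawn, from left to right, this step is a 1,3-dipolar cycloaddition of an azimine to an alkyne.

The first reactant, `C/[N:2]=[N+:3](\C)[N-:7]C(C)=O`, is an open chain of three nitrogens, in the sequence N7, N3, N2. N7 carries the formal negative charge and an acetyl group, which places a carbonyl carbon directly beside it. N3, the central atom of the chain, carries the formal positive charge and a methyl group. N2 is the double-bonded end of the chain and has a methyl group of its own. The second reactant, `[CH:4]#[C:5]c1cccnc1`, is a terminal alkyne. C4 is the end carbon and carries one hydrogen. C5 is the inner carbon and is bonded directly to a pyridine ring, at the ring position meta to the ring nitrogen.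

The pairing of the ends can be read from the drawn product, `CC(=O)[N:7]1[CH:4]=[C:5](c2cccnc2)[N:2](C)[N:3]1C`. The methyl-bearing N2 joins C5, the carbon with the pyridine ring, and the acetyl-bearing N7 joins C4, the carbon with the hydrogen. Each new bond thus links one end of the nitrogen chain to one alkyne carbon, and N3 takes part in neither. In the product these atoms make up a five-membered ring, in the sequence N7, N3, N2, C5, C4, with C4 bonded back to N7. The formal charges on N7 and N3 are gone, and C5-C4 is the one double bond of that ring. The substituents stay where they were: the acetyl group on N7, the methyl groups on N3 and N2, the pyridine ring on C5 and the hydrogen on C4. At the saddle point the reacting atoms N7, N3, N2, C5 and C4 form a ring of five atoms.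

At B3LYP-D3(BJ)/def2-SVP in the gas phase: electronic energies, counted from the complex of the two partners; a bond's progress is the share made of its change in Wiberg bond order between the path's two ends. 16.6 kcal/mol is the barrier, -44.4 kcal/mol the reaction energy. The saddle point in numbers: N2-C5 2.27 Å (bond order 0.27) and N7-C4 2.05 Å (bond order 0.38). On the mean the two forming bonds have come 30% of their way at the saddle point; the 158 steps of its class computed alike show a median of 30%, eight of ten between 28% and 32%: this step lies inside that span. Cut in two at their median reaction energy, -51.5 kcal/mol, these steps part so: the more downhill half has its saddle points at a median of 29%, the other half at 30%: in this class the two halves do not part clearly; this step is of the less downhill half. Three classes computed alike, in the order of their median reaction energies, each with that median and with the median of how far the bonds have come at its saddle points: this step's class, 158 steps: -51.5 kcal/mol, 30%; a loss of carbon dioxide from a beta-lactone ([2+2] cycloreversion to an alkene), 142 steps: -14.7 kcal/mol, 59%; a four-electron ring opening of a 1-azetine, 284 steps: -6.2 kcal/mol, 46%.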